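The question is how high the barrier is, and how long the two forming bonds are at the transition state, in the reaction `[CH:4]#[C:8]c1c(C(N)=O)ncn1[C@H]1[C@H](O)[C@H](O)[C@H](S1)CO.c1c([N:2]=[N+:6]=[N-:9])ccc(OC)c1>>[c:8]1(-c2c(C(=O)N)ncn2[C@@H]2S[C@@H]([C@H]([C@H]2O)O)CO)[cH:4][n:2](-c2ccc(cc2)OC)[n:6][n:9]1`.

The forecaster reasoned that the barrier should come chiefly from distorting the two partners. It reasoned that the azide would have to bend away from linearity and that the alkyne would have to bend at both carbons. It judged that neither partner was strongly activated. The methoxy group should make the aryl azide slightly more electron-rich, and the carboxamide-bearing imidazole should make the alkyne modestly electron-poor. The forecaster expected only a small gain from this matching of donor and acceptor. The forecaster thought that dispersion and weak contacts between the azide's aryl ring and the polar substrate should offset part of the distortion cost. It concluded that the electronic barrier should be slightly below that of simple alkyl partners.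

The forecaster expected an early transition state with both forming bonds long. The forecaster reasoned that the carboxamide group on the adjacent ring carbon and the thio-sugar on the neighbouring ring nitrogen should keep N9 back from C8. It expected the open terminal carbon C4 to come closer to N2, even with the aryl group on N2. It judged C4-N2 to be the shorter of the two forming bonds.

In the drawn reactants, C4 is the terminal alkyne carbon and bears hydrogen, C8 is joined to the imidazole ring, N2 is joined to the aryl ring of the anisyl azide, and N9 is the terminal azide nitrogen. The drawn product holds a new five-membered ring. The bonds C4-N2 and C8-N9 form in this ring.

In kind, the step is a cycloaddition of an azide to a terminal alkyne that gives the 1,4-triazole.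

Both geometries and energies stem from a neural network potential, OrbMol v2. The potential stands in for ωB97M-V/def2-TZVPD. A small network trained on like steps at the potential's target DFT level corrected geometries and energies alike.

Counting starts at the separate molecules, in gas-phase electronic energy.

The energy balance of the step comes to a -82.1 kcal/mol reaction energy between the isolated, relaxed molecules of both sides. The calculation puts the step at a barrier that comes to 14.7 kcal/mol. The blind guess of 20.0 kcal/mol for the barrier turned out 5.3 kcal/mol too high. The path started from a single initial conformer.

The charges and the Wiberg bond orders are from GFN2-xTB. The new bonds show a bond order of 0.29 for C4-N2 at the transition state and a bond order of 0.23 for C8-N9. The bonds of the alkyne and azide units show a bond order of 2.51 for C4-C8, a bond order of 1.44 for N2-N6 and a bond order of 2.10 for N6-N9.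

The ring bonds of the product measure a C4-N2 distance of 1.35 Å at the end of the path and a C8-N9 distance of 1.36 Å at the end of the path. Turning to the forming bonds, the computation yields a C4-N2 separation of 2.05 Å in the transition structure. The guess of 2.13 Å for C4-N2 was 0.08 Å too long. The other forming bond has C8-N9 of length 2.21 Å in the transition structure. The guess of 2.23 Å for C8-N9 came out 0.02 Å too long. A hydrogen bond that is not drawn joins a hydroxyl hydrogen to N9 at all three points.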